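The bonds to be made and broken stand in the labelled reaction `C=[CH:9][CH2:2][C:5](=[O:4])[N:1](C)C>>[O:4]=[C:5]=[CH2:2].C=[CH:9][N:1](C)C`: N1-C9 forms, C2-C9 breaks and N1-C5 breaks. On the drawn structures, C2-C5 also rises to a double bond.

Where does each atom end up? In the reactant, C5 carries O4 and N1, and C2 links C5 to C9. C9 in turn holds a double bond to its terminal carbon. One molecule goes in and two come out. The first product, `[CH2:2]=[C:5]=[O:4]`, keeps C2, C5 and O4 as a chain of two double bonds. The second, `C=[CH:9][N:1](C)C`, has the nitrogen with its two methyl groups on C9, and the double bond at C9 is still in place.

What shape does the saddle point have? In the optimised structure, four of the five labelled atoms form a ring, and a bond that changes only in its computed order lies outside it. The saddle point and the minima on both sides were optimised at B3LYP-D3(BJ)/def2-SVP, and every other level here is a single point on those geometries.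

Two questions are open. How high is the barrier for this reorganisation, and how far does the number differ from level to level? For all that comes, the level is B3LYP-D3(BJ)/def2-SVP in the gas phase and the energies are given in electronic energy, unless something else is named; a barrier is counted from the minimum at the reactant end of the path.

The shifts come before the barriers, one level at a time. Going from B3LYP-D3(BJ)/def2-SVP to B3LYP/def2-SVP//B3LYP-D3(BJ)/def2-SVP, in electronic energy in the gas phase, raises the barrier, counted from the minimum at the reactant end of the path, by 1.4 kcal/mol. The next level changes both the functional and the basis set. Going from B3LYP-D3(BJ)/def2-SVP to M06-2X/def2-TZVP//B3LYP-D3(BJ)/def2-SVP, in electronic energy in the gas phase, moves the barrier, counted from the minimum at the reactant end of the path, by 0.5 kcal/mol, which counts as about the same. One further functional remains, on that same basis set. Going from B3LYP-D3(BJ)/def2-SVP to ωB97M-V/def2-TZVP//B3LYP-D3(BJ)/def2-SVP, in electronic energy in the gas phase, moves the barrier, counted from the minimum at the reactant end of the path, by 0.7 kcal/mol, which counts as about the same.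

What are the barriers themselves? The optimised path carries an 86.6 kcal/mol barrier in electronic energy above the minimum at the reactant end of the path at B3LYP-D3(BJ)/def2-SVP in the gas phase. In the same order, the calculation then has an 88.0 kcal/mol barrier in electronic energy above the minimum at the reactant end of the path at B3LYP/def2-SVP//B3LYP-D3(BJ)/def2-SVP in the gas phase. Next comes an 87.1 kcal/mol barrier in electronic energy above the minimum at the reactant end of the path at M06-2X/def2-TZVP//B3LYP-D3(BJ)/def2-SVP in the gas phase. The row closes with an 87.3 kcal/mol barrier in electronic energy above the minimum at the reactant end of the path at ωB97M-V/def2-TZVP//B3LYP-D3(BJ)/def2-SVP in the gas phase.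

How do the two ends of the path stand to each other, once the two products have formed? The optimised minima give a reaction energy of 32.1 kcal/mol in electronic energy between the minima at the two ends of the path at B3LYP-D3(BJ)/def2-SVP in the gas phase. The same order of levels continues with a reaction energy of 31.6 kcal/mol in electronic energy between the minima at the two ends of the path at B3LYP/def2-SVP//B3LYP-D3(BJ)/def2-SVP in the gas phase. Next comes a reaction energy of 31.1 kcal/mol in electronic energy between the minima at the two ends of the path at M06-2X/def2-TZVP//B3LYP-D3(BJ)/def2-SVP in the gas phase. The row closes with a reaction energy of 32.1 kcal/mol in electronic energy between the minima at the two ends of the path at ωB97M-V/def2-TZVP//B3LYP-D3(BJ)/def2-SVP in the gas phase.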